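`CC(=O)/[CH:5]=[N+:3](/C)[O-:8].COC(=O)[CH:2]=[CH2:7]`

Which bonds have to be made and broken among C5, C7, C2, O8 and N3? Read the reaction as drawn: `CC(=O)/[CH:5]=[N+:3](/C)[O-:8].COC(=O)[CH:2]=[CH2:7]>>COC(=O)[C@H:2]1[O:8][N:3](C)[C@@H:5](C(C)=O)[CH2:7]1`. The step drawn here, read from left to right, is a 1,3-dipolar cycloaddition of a nitrone to an alkene.

What do you have on the left? One molecule is a nitrone: C5 is doubly bonded to N3 and carries one hydrogen and an acetyl group, N3 carries a methyl group and a formal positive charge, and O8, bonded to N3, carries the formal negative charge. The other is methyl acrylate: C2 is doubly bonded to C7, C2 carries the ester group and one hydrogen, and C7 is a methylene end. And on the right? You have a single molecule, an isoxazolidine. Two bonds form, C5-C7 and O8-C2. C5-N3 drops to a single bond, and C7-C2 drops to a single bond. Which atoms make up the ring? Five of them: C2, O8, N3, C5 and C7. In the product, C2 and C5 are stereocentres, each drawn with a defined configuration, and neither N3 nor O8 bears a formal charge.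

Each reaction energy is taken between the separate, relaxed molecules of the two sides; the geometries come from B3LYP-D3(BJ)/def2-SVP and stay the same at both levels; all energies are electronic energies in the gas phase. At B3LYP-D3(BJ)/def2-SVP this step's reaction energy is -26.0 kcal/mol; at ωB97M-V/def2-TZVP it is -31.6 kcal/mol: the reaction energy shifts by -5.6 kcal/mol. Among the 482 steps counted for this class, the shift has its median at -3.8 kcal/mol; -6.0 kcal/mol to -2.4 kcal/mol holds eight of ten; this step is among those counted and lies inside that span. With a further step of this class in hand, take 3.8 kcal/mol off the value at B3LYP-D3(BJ)/def2-SVP, and the result estimates its reaction energy at ωB97M-V/def2-TZVP, allowing 2.2 kcal/mol, that span's farthest reach from its median; the margin tells how well the one level can stand in for the other in this class, not how accurate either is. For this step the rule yields -26.0 kcal/mol less 3.8 kcal/mol, that is -29.8 kcal/mol; at ωB97M-V/def2-TZVP the calculation gives -31.6 kcal/mol, a gap of 1.8 kcal/mol, inside the margin.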